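The forecaster looked at `C[NH:6][C:2](C)(C)[CH3:5].CC[CH:7]=[O:8]>>C[C:2](C)=[CH2:5].CC[CH:7]([OH:8])[NH:6]C` and thought of a ring of six atoms. Partner A is `CC[CH:7]=[O:8]`, which bears C7 and O8, and partner B is `C[NH:6][C:2](C)(C)[CH3:5]`, which bears H5, C2, C5 and N6. Follow that ring from N6: it runs to C7, O8, H5, C5, C2 and back to N6. On partner B, N6 carries a methyl group and one hydrogen and is joined to C2. C2 carries two methyl groups besides N6 and C5, and H5 is one of the hydrogens on C5. On partner A, C7 carries an ethyl group and one hydrogen and is double-bonded to O8. Read across the arrow, two bonds form and two break: N6-C7 forms, H5-O8 forms, C5-H5 breaks and C2-N6 breaks. C7-O8 drops to a single bond and C2-C5 rises to a double bond. The products are an alkene and a compound whose former carbonyl carbon bears a hydroxyl group and the methylamino group.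

The forecaster judged the step demanding. It reasoned that H5 would have to leave a saturated carbon with nothing to activate it. It thought that C2-N6 would be a strong single bond to a quaternary carbon and a costly one to give up. The new bonds should pay some of this back, but the forecaster reasoned that the sacrificed carbonyl double bond would leave the step uphill. The barrier should then sit above that cost. The forecaster expected the methyl groups on C2 to help only modestly by steadying the new alkene. It expected the methyl group on N6 to keep that nitrogen nucleophilic. It expected the small aldehyde to keep the N6-C7 distance manageable. The forecaster guessed a figure for the barrier and a figure each for N6-C7 and H5-O8. Since the step should be uphill, the forecaster reasoned that the transition state would resemble the products. The forecaster pictured H5 well on its way to O8, with N6-C7 substantially formed and C2-N6 strongly stretched. The forecaster concluded that the transition state would be late.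

Now the calculation, one bond at a time, starting with the two that form. For the new link between nitrogen and carbon the calculation has an N6-C7 distance of 1.46 Å at the product end of the path and an N6-C7 distance of 1.56 Å at the transition state. The forecast of 1.65 Å for N6-C7 came out 0.09 Å too long, which counts as a hit. The transferring hydrogen comes next, with an H5-O8 distance of 0.97 Å at the product end of the path and an H5-O8 distance of 1.29 Å at the transition state. The forecast of 1.25 Å for H5-O8 came out 0.04 Å too short, which counts as a hit.

Then the two bonds that break, the other side of the ledger. One runs from a C5-H5 distance of 1.10 Å at the reactant end of the path to a C5-H5 distance of 1.33 Å at the transition state. The other runs from a C2-N6 distance of 1.48 Å at the reactant end of the path to a C2-N6 distance of 1.98 Å at the transition state.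

Lengths are one view of the ring, and bond orders are the other. The charges are IAO charges and the bond orders are of Wiberg's kind, in the IAO basis, at B3LYP-D3(BJ)/def2-SVP. The bond order of H5-O8 at the transition state, 0.38, is smaller than that of N6-C7, 0.84. The bond order of C5-H5 at the transition state, 0.50, and that of C2-N6, 0.50, are about the same. The carbonyl and alkene bonds stand at a bond order of 1.15 for C7-O8 at the transition state and a bond order of 1.23 for C2-C5. In terms of progress, N6-C7 has made 84% of its change in bond order, and H5-O8 has made 46% of its change in bond order. C5-H5 has made 50% of its change in bond order, and C2-N6 has made 48% of its change in bond order. The four forming and breaking bonds have made 57% of their change in bond order on average. The blind forecast that the transition state would be late does not hold: the transition state is central.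

The sequence of events is what a chemist drawing arrows wants to know. Along the path the bonds change in one stage. Along the path N6-C7 changes before H5-O8, and along the path C5-H5 and H5-O8 change together. At the transition state, H5-O8, C5-H5 and C2-N6 are about equally far along.

Next, the charges at the two ends of the ring that matter most to the arrows. The oxygen side starts with O8 with a charge of -0.40 e at the reactant end of the path and reaches O8 with a charge of -0.62 e at the transition state. The nitrogen side starts with N6 with a charge of -0.40 e at the reactant end of the path and reaches N6 with a charge of -0.24 e at the transition state.

Last comes the price of the step. What follows is electronic energy at ωB97M-V/def2-TZVP on geometries from B3LYP-D3(BJ)/def2-SVP in the gas phase wherever nothing else is named, with each barrier counted from the complex of the two partners. On the orbitals, the gap from the HOMO of partner A to the LUMO of partner B at B3LYP-D3(BJ)/def2-SVP, 8.2 eV, is larger than the gap from the HOMO of partner B to the LUMO of partner A at B3LYP-D3(BJ)/def2-SVP, 5.0 eV. Distortion is the next item on the bill, and the electronic distortion energy of partner B at B3LYP-D3(BJ)/def2-SVP in the gas phase, 54.1 kcal/mol, is larger than that of partner A, 37.5 kcal/mol. The 37.5 kcal/mol of electronic energy to distort partner A, the 54.1 kcal/mol of electronic energy to distort partner B and the electronic interaction energy of -48.8 kcal/mol between them add up to the barrier of 42.8 kcal/mol in electronic energy above the separated molecules at B3LYP-D3(BJ)/def2-SVP in the gas phase. The number to carry away is a 53.1 kcal/mol barrier in electronic energy above the complex of the two partners at ωB97M-V/def2-TZVP//B3LYP-D3(BJ)/def2-SVP in the gas phase. The blind forecast of 47.0 kcal/mol for the barrier in electronic energy above the complex of the two partners at ωB97M-V/def2-TZVP//B3LYP-D3(BJ)/def2-SVP in the gas phase came out 6.1 kcal/mol too low.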